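I start with the step as drawn: `[CH:4]#[N+:5][S-:2].CC(C)[C:1]1=[CH:7]CCC1>>CC(C)[C@@:1]12CCC[C@@H:7]1[S:2][N:5]=[CH:4]2`.

Two bonds have to be made: C4-C1 and S2-C7. No bond breaks outright. C1-C7 drops to a single bond. C4-N5 is drawn triple on the left and double on the right.

Now I read the partners. One is a chain of three heavy atoms, C4 bonded to N5 and N5 bonded to S2, with a formal plus charge on N5 and a formal minus charge on S2. C4 carries one hydrogen. The other partner is a five-membered carbon ring with a double bond between C1 and C7. C1 bears the isopropyl group and C7 bears one hydrogen. The chain's two ends go onto the two ends of that double bond: C4 onto C1, S2 onto C7. A new five-membered ring closes, made of C1, C4, N5, S2 and C7, and it shares C1-C7 with the old ring. The formal charges are gone on the right.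

As drawn, from left to right, this step is a 1,3-dipolar cycloaddition of a nitrile sulfide to an alkene.

The saddle point and the minima on both sides were optimised at B3LYP-D3(BJ)/def2-SVP. Every other level here is a single point on those geometries. How high is the barrier to this step? How far does that number differ from level to level? And what about the reaction energy? I fix the convention now: what follows is electronic energy at B3LYP-D3(BJ)/def2-SVP in the gas phase wherever nothing else is named, with each barrier counted from the separated molecules.

I take the shifts first, one level at a time. In electronic energy in the gas phase, the change from B3LYP-D3(BJ)/def2-SVP to PBE0-D3(BJ)/def2-SVP//B3LYP-D3(BJ)/def2-SVP moves the barrier, counted from the separated molecules, by 0.5 kcal/mol, which counts as about the same. I keep the basis set and change the method once more. In electronic energy in the gas phase, the change from B3LYP-D3(BJ)/def2-SVP to ωB97X-D/def2-SVP//B3LYP-D3(BJ)/def2-SVP raises the barrier, counted from the separated molecules, by 4.1 kcal/mol. Now I change the basis set as well. In electronic energy in the gas phase, the change from B3LYP-D3(BJ)/def2-SVP to ωB97M-V/def2-TZVP//B3LYP-D3(BJ)/def2-SVP raises the barrier, counted from the separated molecules, by 5.0 kcal/mol.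

Now the barriers themselves, in the same order of levels, starting at the geometry's own level. The step has a 4.1 kcal/mol barrier in electronic energy above the separated molecules at B3LYP-D3(BJ)/def2-SVP in the gas phase. Next in line I note a 3.6 kcal/mol barrier in electronic energy above the separated molecules at PBE0-D3(BJ)/def2-SVP//B3LYP-D3(BJ)/def2-SVP in the gas phase. Then comes an 8.2 kcal/mol barrier in electronic energy above the separated molecules at ωB97X-D/def2-SVP//B3LYP-D3(BJ)/def2-SVP in the gas phase. The last of the four is a 9.1 kcal/mol barrier in electronic energy above the separated molecules at ωB97M-V/def2-TZVP//B3LYP-D3(BJ)/def2-SVP in the gas phase.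

That leaves the two ends of the path, with the new ring on the right. I write down a reaction energy in electronic energy between the separate, relaxed molecules of the two sides at B3LYP-D3(BJ)/def2-SVP in the gas phase that comes to -47.4 kcal/mol. Next in line stands a reaction energy in electronic energy between the separate, relaxed molecules of the two sides at PBE0-D3(BJ)/def2-SVP//B3LYP-D3(BJ)/def2-SVP in the gas phase that comes to -56.3 kcal/mol. Then I note a reaction energy in electronic energy between the separate, relaxed molecules of the two sides at ωB97X-D/def2-SVP//B3LYP-D3(BJ)/def2-SVP in the gas phase that comes to -53.7 kcal/mol. The last of the four is a reaction energy in electronic energy between the separate, relaxed molecules of the two sides at ωB97M-V/def2-TZVP//B3LYP-D3(BJ)/def2-SVP in the gas phase that comes to -54.5 kcal/mol.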